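In `FC(F)[C:3]#[N+:6][S-:7].CO[C@H](C)[CH:4]=[O:9]>>CO[C@H](C)[C@H:4]1[C:3](C(F)F)=[N:6][S:7][O:9]1`, a difluoromethyl group sits on C3, and C4 stands next to a stereocentre that carries a methoxy group and a methyl group. The step drawn here, read from left to right, is a 1,3-dipolar cycloaddition of a nitrile sulfide to a carbonyl group. This way round is one of two ways in which these two partners could add; calculation alone does not settle which way such partners take in an experiment. The nitrile sulfide is an open chain of C3, N6 and S7: C3 is triple-bonded to N6, N6 bears a formal positive charge, and S7 bears a formal negative charge. The aldehyde has one hydrogen on C4, and C4 is double-bonded to O9. Two bonds form. C3-C4 links the carbon of the nitrile sulfide to the carbonyl carbon, and S7-O9 links the sulfur to the carbonyl oxygen. C3-N6 drops to a double bond, and C4-O9 drops to a single bond. The product is a five-membered ring of C3, N6, S7, O9 and C4, and it bears no formal charge. C4 is a new stereocentre, drawn with a defined configuration. All barriers rest on electronic energies from B3LYP-D3(BJ)/def2-SVP; a barrier is counted from the separated molecules; a solvent model enters by single points alone, on the geometries optimised in the gas phase. This step has a barrier of 5.2 kcal/mol in the gas phase and one of 8.8 kcal/mol in a conductor-like polarizable continuum model of acetonitrile; that makes a shift of +3.6 kcal/mol. Looking at all 49 counted steps of this class, the same change of medium shifts the barrier by +3.8 kcal/mol in the median, and by +2.1 kcal/mol to +5.4 kcal/mol in eight of ten; this step does not belong to those counted and lies within that span; most steps with a note of their own were left out of such counts, and so was this one. With a further step of the class in view, add 3.8 kcal/mol to its barrier in the gas phase to estimate the one in the conductor-like model of acetonitrile, the margin being 1.7 kcal/mol (so far does the span reach from its median); the margin is as wide as the shift scatters in the class and says nothing of a model's accuracy. This step's barrier by the rule is 5.2 kcal/mol plus 3.8 kcal/mol, which is 9.0 kcal/mol; the barrier computed in the conductor-like model of acetonitrile is 8.8 kcal/mol, and that leaves 0.2 kcal/mol, inside the margin; without the 3.8 kcal/mol of the rule the gap is 3.6 kcal/mol.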